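`FC(F)(F)[C:5]1=[C:9](C(F)(F)F)[C@:6]2(C3OCCO3)O[C@H:7]1[CH:8]=[CH:2]2>>FC(F)(F)[C:5]#[C:9]C(F)(F)F.C1COC([c:6]2o[cH:7][cH:8][cH:2]2)O1`

`FC(F)(F)[C:5]1=[C:9](C(F)(F)F)[C@@H:6]2O[C@H:7]1[CH:8]=[CH:2]2>>FC(F)(F)[C:5]#[C:9]C(F)(F)F.o1[cH:6][cH:2][cH:8][cH:7]1`

The two reactions drawn here belong to one class: read from left to right, each is a retro-Diels-Alder loss of an alkyne from a 7-oxanorbornadiene to a furan.

The single change between the two structures lies on C6: the 1,3-dioxolan-2-yl member carries the 1,3-dioxolan-2-yl group there, joined through the ring carbon between its two oxygens, and the hydrogen member carries a hydrogen atom. The remainder of the two drawings is the same. Each reactant is a bicycle built from six ring carbons and one bridging oxygen. C6 and C7 are its bridgeheads, and the oxygen links them directly. Two carbon bridges connect them as well: C9 and C5, joined by a double bond and each bearing a trifluoromethyl group, and C2 and C8, joined by a double bond and each bearing a hydrogen atom. C7 carries a hydrogen atom in both members.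

In both reactions two bonds break, C6-C9 and C7-C5, and none forms between atoms that were apart. C5-C9 becomes a triple bond. C6-C2 and C8-C7 gain double-bond character, and C2-C8 drops to a single bond. The changed group stands directly on C6, an atom that loses a bond. Both reactions release the same alkyne, with its trifluoromethyl groups on C5 and C9. The hydrogen member gives unsubstituted furan, and the 1,3-dioxolan-2-yl member gives a furan bearing that group on C6, a ring carbon bonded to the oxygen.

Electronic energy and the level B3LYP-D3(BJ)/def2-SVP apply to every barrier here; a barrier means, for both members, the height above the reactant at its lowest located minimum; each structure is the one optimised in the gas phase, with the solvent model added by a single-point calculation; gaps of 1.0 kcal/mol or less are left uncalled.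

The 1,3-dioxolan-2-yl member comes to a barrier of 34.3 kcal/mol in the gas phase, the hydrogen member to one of 32.3 kcal/mol, a gap of 2.0 kcal/mol with the hydrogen member as the lower.

For the 1,3-dioxolan-2-yl member the barrier in a conductor-like polarizable continuum model of toluene is 34.1 kcal/mol, for the hydrogen member it is 32.6 kcal/mol; the hydrogen member's is the lower by 1.5 kcal/mol.

The barriers move by -0.2 kcal/mol for the 1,3-dioxolan-2-yl member and by +0.3 kcal/mol for the hydrogen member between the gas phase and the conductor-like model of toluene; the gap between the two, counted as the hydrogen member's barrier less the 1,3-dioxolan-2-yl member's, changes from -2.0 kcal/mol to -1.5 kcal/mol, by 0.5 kcal/mol.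

Over 202 counted pairs, made of 157 reactions of this class, barriers move by 0.1 kcal/mol in the median, gaps by 0.1 kcal/mol, each taken without its sign; in eight of ten pairs the gap moves by 0.2 kcal/mol at most; where the gap is called in the gas phase, in 95 pairs, the order holds in the conductor-like model of toluene in 93, turns in none and is too close to call in 2; the count takes in this pair too.

If a further pair of this class is in question, the gap in the gas phase carries over to the conductor-like model of toluene as it is, within 0.2 kcal/mol in eight cases of ten; a barrier by itself moves by 0.1 kcal/mol in the median, no further than a gap (0.1 kcal/mol); what is counted is what the change of medium does to a pair's gap, not the error of the continuum model.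

Worked on this pair: a move of 0.5 kcal/mol, beyond the allowance of 0.2 kcal/mol; the pair's order holds: the hydrogen member has the lower barrier in the gas phase and in the conductor-like model of toluene.

How often such an estimate holds was counted on some computed cases of the class; for further cases it may hold less often.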